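`O=c1o[cH:7][cH:4][cH:5][cH:3]1.C/[CH:1]=[CH:8]\CO>>C[C@H:1]1[C@@H:3]2C(=O)O[C@@H:7]([CH:4]=[CH:5]2)[C@H:8]1CO`

`O=c1o[cH:7][cH:4][cH:5][cH:3]1.CC/[CH:8]=[CH:1]\C>>CC[C@@H:8]1[C@H:7]2OC(=O)[C@H:3]([CH:5]=[CH:4]2)[C@@H:1]1C`

As drawn, from left to right, either reaction is a Diels-Alder reaction of a 2-pyrone with an alkene.

Both reactions share the same diene partner, the pyrone, a six-membered ring that holds the ring oxygen, the carbonyl carbon and the four carbons C3, C5, C4 and C7. C3 stands next to the carbonyl carbon and C7 next to the ring oxygen. Each alkene partner has the double bond C1-C8, with a methyl group on C1 and the two substituents cis across the double bond. In the hydroxymethyl member and the ethyl member alike, two bonds form, C3-C1 and C7-C8, and no bond breaks. C3-C5, C4-C7 and C1-C8 each drop to a single bond, and C5-C4 rises to a double bond. The one group that is changed stands on C8, an atom that gains a bond: the hydroxymethyl member carries a hydroxymethyl group there, the ethyl member an ethyl group. Each group is joined to C8 through a methylene carbon, and that carbon bears a hydroxyl group in the hydroxymethyl member and a methyl group in the ethyl member. Each product is a bridged bicyclic lactone with C3 and C7 as bridgeheads, linked by the lactone unit, by C5-C4 and by C1-C8.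

Either member's barrier starts from the separated molecules; the numbers compared are barriers at B3LYP-D3(BJ)/def2-SVP in the gas phase; a gap is called only where it is larger than 1.0 kcal/mol; no structure is optimised anew for the other kind of energy: geometries and harmonic frequencies are those of B3LYP-D3(BJ)/def2-SVP; the free energies are for 298.15 K, each molecule taken as an ideal gas at 1 atm; the free energy, unlike the electronic energy, counts that two separate molecules give up free motion to reach one saddle point.

In electronic energy the barrier is 14.5 kcal/mol for the hydroxymethyl member and 16.3 kcal/mol for the ethyl member; the gap is 1.8 kcal/mol, and the lower barrier is the hydroxymethyl member's.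

In free energy one finds a barrier of 29.9 kcal/mol for the hydroxymethyl member and of 31.9 kcal/mol for the ethyl member: the two lie 2.0 kcal/mol apart, and the hydroxymethyl member has the lower barrier.

With the change of the kind of energy the hydroxymethyl member's barrier moves by +15.4 kcal/mol and the ethyl member's by +15.6 kcal/mol; the ethyl member's barrier less the hydroxymethyl member's makes a gap of +1.8 kcal/mol before the change and of +2.0 kcal/mol after, a move of 0.2 kcal/mol.

Taking the counted pairs of the class together, 183 pairs of 132 reactions, the median size of a barrier's move is 15.0 kcal/mol, that of a gap's move 0.4 kcal/mol; 0.7 kcal/mol or less is the move of eight gaps in ten; among the 132 pairs with a called gap in electronic energy the order is the same in free energy for 119, the other way round for 1 and too close to call for 12; this pair is one of those counted.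

Where a further pair of the class comes in, the gap in electronic energy stands for the gap in free energy, give or take 0.7 kcal/mol in eight cases of ten; a barrier by itself moves by 15.0 kcal/mol in the median, at least twice as far as a gap (0.4 kcal/mol); none of these numbers says how accurate the harmonic treatment is.

Here the gap moves by 0.2 kcal/mol, which is within the allowance of 0.7 kcal/mol; the order of the two holds, with the hydroxymethyl member the lower in electronic energy as in free energy.

How often such an estimate holds was counted on some computed cases of the class; for further cases it may hold less often.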